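`C[C:5](N)([NH2:8])[CH:7](C)C[CH:3]=[O:6]`

The bonds to be made and broken all lie among C3, C5, C7, O6, N8 and H8 in `C[C:5](N)([NH2:8])[CH:7](C)C[CH:3]=[O:6]>>[H]/[N:8]=[C:5](/C)N.C[CH:7]1C[CH:3]1[OH:6]`. A carbon-carbon bond forms, a hydrogen-oxygen bond forms, a carbon-carbon bond breaks, a hydrogen-nitrogen bond breaks, a carbon-nitrogen single bond becomes a double bond and a carbon-oxygen double bond becomes a single bond: this step and the other members of its class, steps that start from one molecule, taken from a public data set and computed anew, share this pattern of bonds. The class takes in which changing bonds share an atom and leaves out all else in a structure; in size the members go up to 10 non-hydrogen atoms. The starting material `C[CH:7](C[CH:3]=[O:6])[C:5](C)(N)[NH2:8]` is one open-chain molecule with an aldehyde at one end. C3 is the aldehyde carbon, double-bonded to O6 and carrying its own hydrogen and a methylene group. That methylene group links C3 to C7, and C7 also bears a methyl group and a hydrogen. C5 is joined to C7 and carries a methyl group, an amino group and N8, a second amino nitrogen that holds H8. C5-C7 breaks and C7-C3 forms. N8-H8 breaks and O6-H8 forms. C5-N8 rises to a double bond and C3-O6 drops to a single bond. One molecule gives two. One product, `[H]/[N:8]=[C:5](/C)N`, is an amidine, with C5 bearing a methyl group, an amino group and the new double bond to N8. The other, `C[CH:7]1C[CH:3]1[OH:6]`, is a cyclopropanol: a three-membered ring of C3, C7 and the methylene carbon, with a methyl group on C7 and a hydroxyl group on C3. Gas phase, electronic energies, barriers from the minimum at the reactant end of the path; the geometries come from B3LYP-D3(BJ)/def2-SVP. 49.8 kcal/mol at M06-2X/def2-TZVP, 51.4 kcal/mol at ωB97M-V/def2-TZVP: this step's barrier moves by +1.6 kcal/mol between the two. Eight of ten of the 60 steps of its class computed alike show a move between -0.9 kcal/mol and +2.9 kcal/mol, with a median of +0.2 kcal/mol: this step lies inside that span. A small median move, +0.2 kcal/mol: the allowance is what to mind; the barrier at ωB97M-V/def2-TZVP of a next step computed alike is estimated by its barrier at M06-2X/def2-TZVP with the class's median added, give or take 2.7 kcal/mol: in the class itself that held for eight of ten or more of the steps. This step's own barriers, 49.8 kcal/mol at M06-2X/def2-TZVP and 51.4 kcal/mol at ωB97M-V/def2-TZVP, differ by 1.6 kcal/mol; with the median added the sum reads 50.0 kcal/mol and misses by 1.4 kcal/mol: within the allowance. This step belongs to the 60 steps counted.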